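`CO[C:4]([O:7][CH2:5][C:2](c1ccc(Br)cc1)=[CH2:9])=[S:8]`

Start with the two bonds that matter, S8-C9 and O7-C5, and find them in this reaction: `CO[C:4]([O:7][CH2:5][C:2](c1ccc(Br)cc1)=[CH2:9])=[S:8]>>CO[C:4](=[O:7])[S:8][CH2:9][C:2](c1ccc(Br)cc1)=[CH2:5]`. The step drawn here, read from left to right, is a concerted [3,3] rearrangement of an O-allylic thiono compound to the S-allylic thiolo compound. Which of the two do you have to make, and which do you have to break? On the left, O7 is bonded to C5 and S8 has no bond to C9, so S8-C9 forms and O7-C5 breaks.

What sits at the reacting atoms in the reactant? Take C4: it bears a methoxy group, a double bond to S8 and a single bond to O7. S8 carries nothing beyond its bond to C4. From O7 you reach the methylene carbon C5, and C5 is joined to C2. And what does C2 carry? A para-bromophenyl ring and a double bond to C9, a methylene carbon with two hydrogens. Now walk the chain from S8 through C4, O7, C5 and C2 to C9, and you will see that the new bond joins its two ends. At the saddle point, these six atoms form a ring, in the chair shape.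

What happens to the drawn double bonds? C4-O7 rises to a double bond, and S8-C4 drops to a single bond. At the other end of the chain, C5-C2 rises to a double bond, and C2-C9 drops to a single bond. What is new in the product? S8 now links C4 to C9, C4 bears O7 as a carbonyl oxygen, and C5 is the terminal methylene carbon on C2.

The two barriers told here count from the reactant at its lowest located minimum; in this class one molecule passes through the saddle point; all at B3LYP-D3(BJ)/def2-SVP, geometries and harmonic frequencies too, as an ideal gas at 298.15 K and 1 atm. A Gibbs free energy of activation adds to the electronic barrier the changes in zero-point energy, thermal enthalpy and, times minus the temperature, entropy. -1.6 kcal/mol: that is the correction of this step, whose barrier is 26.6 kcal/mol in electronic energy and 25.0 kcal/mol in free energy. The class is counted over 236 steps: their median correction is -0.9 kcal/mol, and four in five of them fall between -1.6 kcal/mol and -0.1 kcal/mol; the step told here lies at the lower end of that range. For a further step of the class: its electronic barrier less 0.9 kcal/mol, margin 0.8 kcal/mol: enough in at least four of five counted steps. What the median correction gives here, 25.7 kcal/mol, misses the computed 25.0 kcal/mol by 0.7 kcal/mol: inside the margin.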